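A forecaster working blind could see the structures, the bonds that change, the level and the medium, and not one number from the calculation. The drawing was this: `C/[N+:8]([CH2-:5])=[CH:2]/c1ccc(F)cc1.C[C:7]#[C:6]Br>>C[N:8]1[CH2:5][C:6](Br)=[C:7](C)[C@H:2]1c1ccc(F)cc1`

The step drawn here, read from left to right, is a 1,3-dipolar cycloaddition of an azomethine ylide to an alkyne. Partner A is `[CH2-:5]/[N+:8](C)=[CH:2]\c1ccc(F)cc1`, which bears C2, C5 and N8, and partner B is `C[C:7]#[C:6]Br`, which bears C6 and C7.

Read the drawing as any synthetic chemist would. C2 carries the fluorophenyl group, C5 is a bare methylene end, and N8 between them carries a methyl group. On the other molecule, C6 carries the bromine and C7 carries a methyl group. Two bonds form, C2-C7 and C5-C6, and a five-membered ring closes through N8.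

The forecaster reasoned that the step should be strongly exothermic, with two pi bonds traded for two sigma bonds and a new ring made. It reasoned that this should give an early transition state with long forming bonds. The forecaster expected C5-C6 to be the shorter of the two, with C5 as the more nucleophilic ylide carbon and C6 as the more electrophilic alkyne carbon. It thought that C2-C7 would stay longer because the aryl group on C2 and the methyl group on C7 should slow bond formation there. The forecaster reasoned from a stabilized ylide and a weakly activated alkyne, and it guessed a figure for the barrier on that pairing.

A chemist holding this drawing wants three things from the calculation: how long the new bonds are at the saddle point, how far they have come, and how high the climb is.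

Start with the bond that joins the methylene end to the bromine-bearing carbon. The optimised structure has a C5-C6 distance of 2.40 Å at the transition state, and the finished ring has a C5-C6 distance of 1.50 Å at the product end of the path. The blind forecast of 2.22 Å for C5-C6 at the transition state proved 0.18 Å too short.

Now the other end of the ylide. The saddle point has a C2-C7 distance of 2.69 Å, and the finished ring has a C2-C7 distance of 1.53 Å at the product end of the path. The blind forecast of 2.40 Å for C2-C7 at the transition state proved 0.29 Å too short.

Along the path the bonds change in one stage. By bond order is meant the Wiberg bond order in the IAO basis, by charge the IAO charge, at B3LYP-D3(BJ)/def2-SVP. How far have the new bonds come? The saddle point has C5-C6 with a bond order of 0.22 at the transition state and C2-C7 with a bond order of 0.14. The bonds of the old skeleton stand there as well, with C2-N8 with a bond order of 1.30, C5-N8 with a bond order of 1.35 and C7-C6 with a bond order of 2.57. C5-C6 has covered 22% of the way to its product bond order, and C2-C7 has covered 14% of the way to its product bond order. The two forming bonds have made 18% of their change in bond order on average. The blind forecast that the transition state would be early holds: the saddle point is early.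

Next, the orbitals of the two molecules. Partner A brings the HOMO of partner A at -4.4 eV at B3LYP-D3(BJ)/def2-SVP and the LUMO of partner A at -1.0 eV at B3LYP-D3(BJ)/def2-SVP. Partner B brings the HOMO of partner B at -6.9 eV at B3LYP-D3(BJ)/def2-SVP and the LUMO of partner B at 0.3 eV at B3LYP-D3(BJ)/def2-SVP. The gap from the HOMO of partner B to the LUMO of partner A at B3LYP-D3(BJ)/def2-SVP, 5.9 eV, is larger than the gap from the HOMO of partner A to the LUMO of partner B at B3LYP-D3(BJ)/def2-SVP, 4.7 eV.

Now the energies. Energies are given in electronic energy at PBE0-D3(BJ)/def2-TZVP//B3LYP-D3(BJ)/def2-SVP in the gas phase and a barrier is counted from the separated molecules, unless something else is named. On the price each partner pays to reach the saddle point, the electronic distortion energy of partner B at B3LYP-D3(BJ)/def2-SVP in the gas phase, 9.0 kcal/mol, is larger than that of partner A, 4.8 kcal/mol. The same structure holds an electronic interaction energy of -14.7 kcal/mol between the two distorted partners at the transition state at B3LYP-D3(BJ)/def2-SVP in the gas phase. Over the whole step the calculation gives a reaction energy that comes to -91.9 kcal/mol between the separate, relaxed molecules of the two sides, in electronic energy at PBE0-D3(BJ)/def2-TZVP//B3LYP-D3(BJ)/def2-SVP in the gas phase.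

That leaves the climb. The saddle point stands at a barrier that comes to 6.8 kcal/mol above the complex of the two partners, in electronic energy at PBE0-D3(BJ)/def2-TZVP//B3LYP-D3(BJ)/def2-SVP in the gas phase. From the other starting point the calculation has a barrier that comes to 0.9 kcal/mol above the separated molecules, in electronic energy at PBE0-D3(BJ)/def2-TZVP//B3LYP-D3(BJ)/def2-SVP in the gas phase. The blind forecast of 11.0 kcal/mol for the barrier in electronic energy above the separated molecules at PBE0-D3(BJ)/def2-TZVP//B3LYP-D3(BJ)/def2-SVP in the gas phase proved 10.1 kcal/mol too high.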